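Look at the step as drawn, `COc1cccc([C:6]2=[CH:2][CH2:1][S:8][CH:5]=[CH:7]2)c1>>COc1cccc(/[C:6]([CH:2]=[CH2:1])=[CH:7]/[CH:5]=[S:8])c1`, and start with what sits at the reacting atoms. What does S8 carry? Nothing beyond its two ring bonds. C1 is a methylene carbon with two hydrogens, while C2, C5 and C7 hold one hydrogen each. C6 bears the aryl group, a benzene ring with a methoxy group meta to the point of attachment.

The step drawn here, read from left to right, is a six-electron ring opening of a 2H-thiopyran, in which the bond from sulfur to the saturated ring carbon breaks, to an open-chain thiocarbonyl compound with a cis middle double bond.

What do you have on each side? On the left stands one molecule, a six-membered ring of five carbons and one sulfur. On the right stands one molecule again, now an open chain. Which bond is gone? S8-C1 breaks. Which bonds are new? No two atoms are joined on the right that were apart on the left, and the new double bonds lie between atoms already bonded. S8-C5 rises to a double bond, C1-C2 rises to a double bond, and C6-C7 rises to a double bond. C2-C6 drops to a single bond, and C7-C5 drops to a single bond. What does the chain look like? Read along it and you meet C1, C2, C6, C7, C5 and S8, with C1 as a methylene end, S8 as the other end, and the aryl group as a branch at C6.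

In this class one molecule becomes another; for both reaction energies the reactant side's energy is taken off the product side's: a difference between the reactant and the product, each at its lowest located minimum; a single level serves throughout, B3LYP-D3(BJ)/def2-SVP in the gas phase, for geometries and harmonic frequencies too; each species counts as an ideal gas at 1 atm, 298.15 K. The correction of this step is -2.1 kcal/mol: its reaction energy is 14.1 kcal/mol in electronic energy and 12.0 kcal/mol in free energy. The entropy term alone comes to -1.8 kcal/mol: as many molecules leave as entered, and what changes is mostly vibration; the rest of the correction, -0.3 kcal/mol, is zero-point energy and thermal enthalpy. Taking every class together, over 14,077 computed steps in which one molecule becomes another, none larger than 26 non-hydrogen atoms, the middle one of the corrections is 0.0 kcal/mol; four in five stay between -1.7 kcal/mol and +2.8 kcal/mol; without a class to go by, the estimate is the electronic reaction energy itself, give or take 2.8 kcal/mol. The 290 steps counted for this class have their median correction at -2.8 kcal/mol, and four in five of the corrections lie between -3.5 kcal/mol and -2.0 kcal/mol; the step told here stands inside that range. Knowing the class sharpens the estimate: take 2.8 kcal/mol off the electronic reaction energy of a further step to reach the one in free energy, margin 0.8 kcal/mol (how far that range reaches from its median); the margins told here describe the correction's spread, not the reaction energy's accuracy. This step by the coarser rule: 14.1 kcal/mol unchanged, against 12.0 kcal/mol from the calculation, a gap of 2.1 kcal/mol, inside that rule's margin of 2.8 kcal/mol. Worked with the class's median, 14.1 kcal/mol less 2.8 kcal/mol comes to 11.3 kcal/mol, 0.7 kcal/mol from the computed 12.0 kcal/mol, inside the class's margin of 0.8 kcal/mol; the nearer estimate is the class's.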